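Here is the drawing, and the first thing I look at is what hangs on the reacting atoms: `CC(=O)[C:2]#[N+:4][O-:6].Fc1ccc([C:1]#[CH:5])cc1>>CC(=O)[c:2]1[n:4][o:6][c:1](-c2ccc(F)cc2)[cH:5]1`. As drawn, from left to right, this step is a 1,3-dipolar cycloaddition of a nitrile oxide to an alkyne.

On the left stands a nitrile oxide with an acetyl group on its carbon. C2 carries the carbonyl carbon of that group, C2 is triple-bonded to N4, and N4 is bonded to O6. As drawn, N4 carries the positive formal charge and O6 the negative one. The partner is a terminal alkyne with a triple bond between C1 and C5. Its C1 carries a benzene ring with a fluorine para to the alkyne, and its C5 carries one hydrogen. The ketone carbonyl stands directly beside C2 and the benzene ring directly on C1, so each of these groups sits on a carbon that receives a new bond. The carbonyl, the methyl group and the carbon-fluorine bond are drawn the same on both sides.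

Two bonds form. C2-C5 forms between the carbon of the nitrile oxide and the hydrogen-bearing end of the alkyne, and O6-C1 forms between the oxygen and the aryl-bearing end. At the saddle point the five reacting atoms C1, C2, N4, O6 and C5 form a ring. The product has a new five-membered ring, running C2, N4, O6, C1, C5, and carries no formal charges. In it C2 bears the acetyl group, C1 bears the fluorophenyl ring and O6, and C5 keeps its hydrogen. C2-N4 and C5-C1 are ring bonds there, no longer drawn triple.

Counted from the separated molecules: electronic energies, gas phase, geometries from B3LYP-D3(BJ)/def2-SVP throughout. This step's barrier reads 4.3 kcal/mol at B3LYP-D3(BJ)/def2-SVP and 6.5 kcal/mol at B3LYP-D3(BJ)/def2-TZVP, a move by +2.2 kcal/mol. The class's own record, 111 steps computed alike: a median move of +2.8 kcal/mol, eight of ten from +2.2 kcal/mol to +3.8 kcal/mol: this step lies at the lower edge of that span. What to allow for on a next step of this class computed alike: 1.0 kcal/mol around the barrier at B3LYP-D3(BJ)/def2-SVP with the class's median added, as in eight of ten or more of these steps. This step's own sum, 7.1 kcal/mol, misses its barrier at B3LYP-D3(BJ)/def2-TZVP by 0.6 kcal/mol: within the allowance; taken as it is, the barrier at B3LYP-D3(BJ)/def2-SVP misses that at B3LYP-D3(BJ)/def2-TZVP by 2.2 kcal/mol; this step is one of the 111 steps counted.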